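The forecaster had the two drawn structures, the list of bonds that change, the method and the medium. It had no geometry of the saddle point, no energy and no bond order.

What do the structures say by themselves? The reactant is `CC(=O)CCO` and the product is `C[C@@H](O)[C@H]1CO1`, and the whole change reads `C[C:6](=[O:3])[CH2:5]C[OH:1]>>C[C@@H:6]([OH:3])[C@H:5]1C[O:1]1`. H5 sits on C5, the carbon next to the carbonyl carbon C6. H1 sits on the hydroxyl oxygen O1. In the product the former H5 is on C6, the former H1 is on the former carbonyl oxygen O3, and O1 is bonded to C5, so a ring of three atoms has closed. C5-H5 breaks and O1-H1 breaks. C6-H5 forms, O3-H1 forms and C5-O1 forms. C6-O3 drops to a single bond. No second molecule takes part.

How did the forecaster get from there to a barrier? The forecaster pictured a hydride shift between neighbouring carbons, a proton transfer between the two oxygens and a ring closure, all packed into one transition state. It reasoned that a rearrangement of this many bonds with no outside help should be very costly in the gas phase. The forecaster thought that the methyl group on C6 would help only slightly. Its guessed barrier was the kind it would assign to an unassisted hydride shift coupled to ring closure.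

What did it make of the position of the saddle point? The forecaster judged that the product should lie above the reactant in energy. It reasoned that the transition state should therefore look like the product, and it expected a late saddle point. The hydride was expected to bridge C5 and C6 and to sit closer to C6 than to C5.

Where is the hydride at the optimised saddle point? The reacting atoms form a ring of six atoms there, and the structure has a single imaginary frequency of 1213i cm-1. The bond to the carbonyl carbon comes out with a C6-H5 distance of 1.20 Å at the transition state, against a C6-H5 distance of 1.10 Å at the product end of the path. On this forming bond, the blind forecast of 1.25 Å for C6-H5 at the transition state came out 0.05 Å too long, which counts as a hit.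

What of the bond that the hydride leaves? It starts from a C5-H5 distance of 1.10 Å at the reactant end of the path, and the saddle point shows a C5-H5 distance of 1.76 Å at the transition state. The forecast of 1.40 Å for C5-H5 came out 0.36 Å too short.

Where do the proton and the ring closure stand at the same point? The computed geometry has an O1-H1 distance of 1.15 Å and an O3-H1 distance of 1.32 Å. The closing ring bond shows a C5-O1 distance of 2.05 Å, to be set beside a C5-O1 distance of 1.43 Å at the product end of the path.

How high is the climb? A word on conventions is needed here: what follows is electronic energy at ωB97M-V/def2-TZVP on geometries from B3LYP-D3(BJ)/def2-SVP in the gas phase wherever nothing else is named, with each barrier counted from the minimum at the reactant end of the path. The calculation gives an 82.8 kcal/mol barrier in electronic energy above the minimum at the reactant end of the path at ωB97M-V/def2-TZVP//B3LYP-D3(BJ)/def2-SVP in the gas phase. As to this height, the blind forecast of 85.0 kcal/mol for the barrier in electronic energy above the minimum at the reactant end of the path at ωB97M-V/def2-TZVP//B3LYP-D3(BJ)/def2-SVP in the gas phase came out 2.2 kcal/mol too high.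

How far have the bonds come when the top is reached? For this question, by bond order is meant the Wiberg bond order in the IAO basis, by charge the IAO charge, at B3LYP-D3(BJ)/def2-SVP. For the hydride, C5-H5 has made 81% of its change in bond order at the transition state, and C6-H5 has made 73% of its change in bond order. For the proton, O1-H1 has made 38% of its change in bond order, and O3-H1 has made 39% of its change in bond order. For the ring closure, C5-O1 has made 35% of its change in bond order. Over the whole set, on average the several forming and breaking bonds stand at 53% of their change in bond order. That leaves the place of the transition state on the path: the blind forecast that the transition state would be late does not hold: the saddle point is central.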